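The groups next to the metal come first, in this step at rhodium: `[Rh+2:1]<-1<-2<-3<-4([O:4]C(=[O:5])C(C)(C)C)(<-[c-]5([c]4(C)[c]1(C)[c]2([c]35C)C)C)<-[n:3]1c(ccc2ccccc12)-c1[cH:6]n(CCCCCC(=O)NO)nn1>>[Rh+2:1]<-1<-2<-3<-4<-5(<-[c]6(C)[c-]5([c]2(C)[c]4([c]63C)C)C)([c:6]2c(-c3ccc4ccccc4[n:3]13)nnn2CCCCCC(=O)NO)<-[O:4]=C([OH:5])C(C)(C)C`. At the start Rh1 holds pentamethylcyclopentadienyl and pivalate. The quinoline nitrogen N3 also sits on Rh1, a triazole ring hangs from the quinoline, and a chain ending in a hydroxamic acid hangs from a triazole nitrogen. Arrows mark atoms through which ligands lend electrons to the metal, and arrows from neighbouring carbons stand for one side-on hold. At the start C6 is within reach of Rh1, a contact that is not drawn. The step is a carbon-hydrogen cleavage at rhodium in which a bound carboxylate takes the hydrogen. As drawn, Rh1-C6 and H6-O5 form, and C6-H6 breaks. OrbMol v2 (a neural network potential) provided both energies and geometries. The start is the form with one arm of the carboxylate free, and the cost of getting there from the chelate is left out.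

The forecast saw the drawing, the type of step and a note on the start, and no number. It took the metal for a cationic, electron-poor centre, with the quinoline nitrogen N3 placing triazole carbon C6 beside it, so that closure gave a flat five-membered ring with little strain. It reasoned that the pivalate, held through O4 alone, left O5 free and basic enough to reach H6 through a six-membered arrangement without the carboxylate first having to detach. It judged C6-H6 relatively acidic on an electron-poor azole ring flanked by ring nitrogen, which pointed to a concerted, deprotonation-like saddle point with modest stretching of that bond. With C6 already touching rhodium, it saw little preorganisation cost, and it put the main penalties in distortion of the chelate and crowding against the ring methyl groups, for a low-to-moderate barrier below that of a plain arene. It expected a strong rhodium-carbon bond in the product but only moderate exothermicity, as a cationic complex in the gas phase loses some electrostatic attraction when carboxylate becomes acid. At the transition state it pictured the rhodium-carbon bond nearly formed and the hydrogen roughly midway but nearer carbon.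

OrbMol v2 was fitted to ωB97M-V/def2-TZVPD, and a small network taught at that level on similar steps corrected its electronic energies. The system is a cation with one charge, computed without a counterion. The scale is gas-phase electronic energy, from the starting form. The path crosses a barrier of 11.6 kcal/mol. The path was followed from a single initial conformer. The guess of 13.0 kcal/mol for the barrier proved 1.4 kcal/mol too high. The step ends 6.0 kcal/mol below its start. The guess of -6.0 kcal/mol for end minus start met the computed value. The product form faces a barrier that comes to 17.6 kcal/mol for the way back. Zero-point energy is not part of the electronic energies, while a hydrogen moves in this step.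

Now the geometry. Rh1-C6 is 2.64 Å in the reactant form, 2.30 Å in the transition structure and 2.03 Å in the product form. The forecast of 2.22 Å for Rh1-C6 in the transition structure turned out 0.08 Å too short. C6-H6 runs from 1.08 Å in the reactant form to 1.34 Å at the saddle point. The guess for C6-H6 in the transition structure, 1.35 Å, proved 0.01 Å too long. At the saddle point H6-O5 is 1.29 Å, in the product form 0.98 Å. The angle C6-H6-O5 is 170° at the saddle point. Rh1-O4 moves from 2.05 Å in the reactant form to 2.09 Å in the transition structure and to 2.16 Å in the product form. At the saddle point Rh1-N3 is 2.14 Å; it is 2.14 Å in the reactant form and 2.16 Å in the product form. The angle N3-Rh1-C6 is 77° in the transition state and 77° in the product form. The angle O4-Rh1-C6 is 97° at the transition state.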